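`COC(OC)/[N:7]=[CH:1]/[O:9][C:5](C)=O`

Look at the drawing first. N7 carries the dimethoxymethyl group and is double-bonded to C1; C1 bears one hydrogen and O9; O9 carries an acetyl group, whose carbonyl carbon is C5, with a methyl group on it. Here is the step: `COC(OC)/[N:7]=[CH:1]/[O:9][C:5](C)=O>>COC(OC)[N:7]([CH:1]=[O:9])[C:5](C)=O`. As drawn, from left to right, this step is a Mumm rearrangement.

What changes? The N7-C5 bond forms and the O9-C5 bond breaks, so the acetyl group ends up on N7. In the same step, C1-O9 rises to a double bond and C1-N7 drops to a single bond, which leaves a formyl group on N7.

What would you expect for the climb? The forecaster pictured the lone pair of N7 adding to C5 while the O9-C5 bond broke. It reasoned that N7, C1, O9 and C5 would lie in one ring during the passage, at a price in angular distortion. The forecaster argued that the two oxygen atoms of the dimethoxymethyl group would slightly lower the nucleophilicity of N7. It thought that a well-aligned lone pair on N7 would ease the shift in return. For the overall energy, one would expect two carbonyls sharing the lone pair of N7 to be clearly more stable than the starting arrangement. The forecaster reasoned that two acyl groups and the dimethoxymethyl carbon on one nitrogen would offset part of that gain.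

So how high is the climb? To fix the terms, unless something else is named, an energy here is an electronic energy at ωB97M-V/def2-TZVP on geometries from B3LYP-D3(BJ)/def2-SVP in the gas phase, and a barrier is counted from the reactant at its lowest located minimum. The calculation finds a barrier in electronic energy above the reactant at its lowest located minimum at ωB97M-V/def2-TZVP//B3LYP-D3(BJ)/def2-SVP in the gas phase that comes to 23.6 kcal/mol. On that height, the blind forecast of 30.0 kcal/mol for the barrier in electronic energy above the reactant at its lowest located minimum at ωB97M-V/def2-TZVP//B3LYP-D3(BJ)/def2-SVP in the gas phase came out 6.4 kcal/mol too high.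

What do other levels make of the same structures? With the saddle point and the minima on both sides kept as optimised at B3LYP-D3(BJ)/def2-SVP, the barrier in electronic energy above the reactant at its lowest located minimum in the gas phase comes to 21.5 kcal/mol at B3LYP-D3(BJ)/def2-SVP, 21.1 kcal/mol at B3LYP-D3(BJ)/6-31G(d), 25.3 kcal/mol at M06-2X/6-311+G(d,p), 26.0 kcal/mol at M06-2X/6-31G(d) and 23.6 kcal/mol at ωB97M-V/def2-TZVP. Now set each against the level that made the geometries. In electronic energy in the gas phase, the change from B3LYP-D3(BJ)/def2-SVP to B3LYP-D3(BJ)/6-31G(d)//B3LYP-D3(BJ)/def2-SVP moves the barrier, counted from the reactant at its lowest located minimum, by 0.4 kcal/mol, which counts as about the same. Next, in electronic energy in the gas phase, the change from B3LYP-D3(BJ)/def2-SVP to M06-2X/6-31G(d)//B3LYP-D3(BJ)/def2-SVP raises the barrier, counted from the reactant at its lowest located minimum, by 4.5 kcal/mol. And for the remaining comparison, in electronic energy in the gas phase, the change from B3LYP-D3(BJ)/def2-SVP to M06-2X/6-311+G(d,p)//B3LYP-D3(BJ)/def2-SVP raises the barrier, counted from the reactant at its lowest located minimum, by 3.8 kcal/mol.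

Last, put the molecule in a continuum: two solvents, two models each. Start with the first solvent: going from the gas phase to a conductor-like polarizable continuum model of acetonitrile at B3LYP-D3(BJ)/def2-SVP, in electronic energy, moves the barrier, counted from the reactant at its lowest located minimum, by 0.5 kcal/mol, which counts as about the same. In the second model of that solvent, going from the gas phase to the SMD (solvation model based on density) continuum model of acetonitrile at B3LYP-D3(BJ)/def2-SVP, in electronic energy, moves the barrier, counted from the reactant at its lowest located minimum, by 0.1 kcal/mol, which counts as about the same. Turning to the other solvent, going from the gas phase to a conductor-like polarizable continuum model of toluene at B3LYP-D3(BJ)/def2-SVP, in electronic energy, moves the barrier, counted from the reactant at its lowest located minimum, by 0.3 kcal/mol, which counts as about the same. With its second model, going from the gas phase to the SMD (solvation model based on density) continuum model of toluene at B3LYP-D3(BJ)/def2-SVP, in electronic energy, moves the barrier, counted from the reactant at its lowest located minimum, by 0.8 kcal/mol, which counts as about the same.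

Where does the step lead? The step delivers a reaction energy of -15.0 kcal/mol in electronic energy between the minima at the two ends of the path at ωB97M-V/def2-TZVP//B3LYP-D3(BJ)/def2-SVP in the gas phase. It also shows a reaction energy of -17.6 kcal/mol in electronic energy between the minima at the two ends of the path at B3LYP-D3(BJ)/def2-SVP in the gas phase. The calculation adds a reaction energy of -14.2 kcal/mol in electronic energy between the separate, relaxed molecules of the two sides at ωB97M-V/def2-TZVP//B3LYP-D3(BJ)/def2-SVP in the gas phase. The blind forecast of -13.0 kcal/mol for the reaction energy in electronic energy between the separate, relaxed molecules of the two sides at ωB97M-V/def2-TZVP//B3LYP-D3(BJ)/def2-SVP in the gas phase came out 1.2 kcal/mol too high, which counts as a hit.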